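`N#CC[N:7]=[N+:6]=[N-:9].CCOC[C:2]#[CH:3]`

Two bonds have to be made, N7-C2 and N9-C3, in `N#CC[N:7]=[N+:6]=[N-:9].CCOC[C:2]#[CH:3]>>CCOC[c:2]1[n:7](CC#N)[n:6][n:9][cH:3]1`, and none is drawn as breaking. N7 carries the cyanomethyl group, C2 the ethoxymethyl group and C3 its hydrogen. The product holds a five-membered ring.

As drawn, from left to right, this step is a 1,3-dipolar cycloaddition of an azide to an alkyne.

How high is the pass on the way to that ring, and how many different figures can one saddle point carry? Does the figure move with the kind of energy, with the level of theory, with the surrounding medium?

For the starting figure, here the level is ωB97M-V/def2-TZVP//B3LYP-D3(BJ)/def2-SVP in the gas phase, energies are told in electronic energy and a barrier is measured from the separated molecules, save where something else is named. On that footing the saddle point stands at a barrier of 16.3 kcal/mol at ωB97M-V/def2-TZVP//B3LYP-D3(BJ)/def2-SVP in the gas phase, in electronic energy, above the separated molecules.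

What becomes of that figure when the vibrations enter? Zero-point energy brings a barrier of 17.4 kcal/mol at ωB97M-V/def2-TZVP//B3LYP-D3(BJ)/def2-SVP in the gas phase, in electronic energy with zero-point energy, above the separated molecules. Enthalpy brings a barrier of 16.8 kcal/mol at ωB97M-V/def2-TZVP//B3LYP-D3(BJ)/def2-SVP in the gas phase, in enthalpy, above the separated molecules. Free energy brings a barrier of 29.8 kcal/mol at ωB97M-V/def2-TZVP//B3LYP-D3(BJ)/def2-SVP in the gas phase, in free energy (harmonic, 1 atm), above the separated molecules.

The soft vibrations can be handled in another way. The treatment of low modes after Grimme gives each vibration an entropy between that of a harmonic oscillator and that of a free rotor, closer to the rotor the softer the vibration, while zero-point energy and enthalpy stay harmonic. This treatment brings a barrier of 30.8 kcal/mol at ωB97M-V/def2-TZVP//B3LYP-D3(BJ)/def2-SVP in the gas phase, in free energy (low modes after Grimme, 1 atm), above the separated molecules.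

The standard state is the last choice of this kind. With harmonic vibrations, the calculation arrives at a barrier of 27.9 kcal/mol at ωB97M-V/def2-TZVP//B3LYP-D3(BJ)/def2-SVP in the gas phase, in free energy (harmonic, 1 M), above the separated molecules. With low modes after Grimme, it arrives at a barrier of 28.9 kcal/mol at ωB97M-V/def2-TZVP//B3LYP-D3(BJ)/def2-SVP in the gas phase, in free energy (low modes after Grimme, 1 M), above the separated molecules.

Do the same structures give one figure across levels of theory? Here, one set of structures, the saddle point and the minima on both sides as optimised at B3LYP-D3(BJ)/def2-SVP, gives a barrier in electronic energy above the separated molecules in the gas phase of 9.2 kcal/mol at B3LYP-D3(BJ)/def2-SVP, 8.2 kcal/mol at B3LYP-D3(BJ)/6-31G(d), 14.4 kcal/mol at B3LYP-D3(BJ)/def2-TZVP, 18.5 kcal/mol at ωB97X-D/def2-TZVP and 16.3 kcal/mol at ωB97M-V/def2-TZVP.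

Each of these can be held beside the geometry's own level. Set against B3LYP-D3(BJ)/def2-SVP, B3LYP-D3(BJ)/6-31G(d)//B3LYP-D3(BJ)/def2-SVP moves the barrier, counted from the separated molecules, by 1.0 kcal/mol: the two values count as about the same; both barriers are in electronic energy in the gas phase. Likewise, set against B3LYP-D3(BJ)/def2-SVP, B3LYP-D3(BJ)/def2-TZVP//B3LYP-D3(BJ)/def2-SVP raises the barrier, counted from the separated molecules, by 5.2 kcal/mol; both barriers are in electronic energy in the gas phase. And set against B3LYP-D3(BJ)/def2-SVP, ωB97X-D/def2-TZVP//B3LYP-D3(BJ)/def2-SVP raises the barrier, counted from the separated molecules, by 9.3 kcal/mol; both barriers are in electronic energy in the gas phase.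

What happens when a continuum surrounds the molecules? The calculation holds four variants, two solvents in two models each. In the first, the barrier, counted from the separated molecules, rises by 3.3 kcal/mol on the way from the gas phase into a conductor-like polarizable continuum model of acetonitrile, at B3LYP-D3(BJ)/def2-SVP, in electronic energy. In the second, the barrier, counted from the separated molecules, rises by 2.1 kcal/mol on the way from the gas phase into the SMD (solvation model based on density) continuum model of acetonitrile, at B3LYP-D3(BJ)/def2-SVP, in electronic energy. In the third, the barrier, counted from the separated molecules, rises by 1.8 kcal/mol on the way from the gas phase into a conductor-like polarizable continuum model of toluene, at B3LYP-D3(BJ)/def2-SVP, in electronic energy. In the fourth, the barrier, counted from the separated molecules, moves by 0.5 kcal/mol on the way from the gas phase into the SMD (solvation model based on density) continuum model of toluene, at B3LYP-D3(BJ)/def2-SVP, in electronic energy: the two values count as about the same.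

Where does the step lead, once the ring is closed? The path ends with a -69.3 kcal/mol reaction energy at B3LYP-D3(BJ)/def2-SVP in the gas phase, in electronic energy, between the minima at the two ends of the path. The step carries a -70.2 kcal/mol reaction energy at ωB97M-V/def2-TZVP//B3LYP-D3(BJ)/def2-SVP in the gas phase, in electronic energy, between the minima at the two ends of the path.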